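Your question was what this complex does next, and the answer begins with the groups next to the metal: `[RhH2+:5]<-1<-2(<-[P:2](CCC[P:4]1(C)C)(C)C)(<-[OH]C)<-[CH:3](=[CH2:6]2)c1nc2c(c(c1)C(O)=O)cnn2Cc1ccncc1>>[RhH+:5]<-1([C@H:3]([CH3:6])c2nc3c(cnn3Cc3ccncc3)c(C(O)=O)c2)(<-[P:4](CCC[P:2]1(C)C)(C)C)<-[OH]C`. At the start Rh5 carries bis(dimethylphosphino)propane and methanol. Alongside them Rh5 carries H5, a second hydride without a label, and the alkene C3-C6 held side-on. The neural network potential OrbMol v2 provided the energies and coordinates. Look first at the alkene: C6 is its bare terminal carbon, and C3 carries a pyridine ring fused to a pyrazole ring. That pair of rings bears a carboxylic acid on the pyridine part and, on a pyrazole nitrogen, a methylene link to a second pyridine ring. At the start the alkene is already lined up with the bond from Rh5 to H5. The change drawn is an insertion of an alkene into one rhodium-hydrogen bond of a cationic dihydride. Now compare both ends of the drawing. C6-H5 forms while Rh5-H5 and Rh5-C6 turn into an agostic contact. C3 ends up tied to Rh5 by a single bond, C6 has become a methyl group, and the second hydride, both phosphorus atoms and the methanol stay on the metal. At the end H5 and C6 are held by Rh5 in an agostic contact that is not drawn.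

The drawing leaves several things open. How far has H5 moved from Rh5 at the top of the climb? Does C6 stay on the metal? What happens to the alkene bond, and do the phosphorus atoms feel the change? How tall is the climb?

Take the hydrogen and the terminal carbon first. At the saddle point Rh5-H5 comes to 1.63 Å; it is 1.58 Å in the reactant form and 1.88 Å in the product form. At the saddle point Rh5-C6 measures 2.25 Å; it is 2.26 Å in the reactant form and 2.35 Å in the product form. Turn now to the former alkene. C3-C6 measures 1.42 Å at the transition state, against 1.38 Å in the reactant form and 1.49 Å in the product form. Rh5-C3 is 2.19 Å at the transition state and 2.10 Å in the product form. The phosphorus pair comes after that. Rh5-P2 is 2.36 Å in the reactant form, 2.32 Å at the saddle and 2.23 Å in the product form. In the reactant form Rh5-P4 is 2.26 Å, at the transition state 2.29 Å, in the product form 2.34 Å. Back to the migrating hydrogen. In the product form C6-H5 measures 1.18 Å. The saddle-point length of C6-H5 is left out, as the method fixes it less well. OrbMol v2 imitates ωB97M-V/def2-TZVPD; a small network taught at this level on similar steps corrected the electronic energies. The complex holds a single positive charge in all, and no counterion was included. Values are gas-phase electronic energy, measured from the starting minimum. The step has an activation barrier of 2.7 kcal/mol. The barrier is that of one starting conformer. Counted from the start, the final form is 3.4 kcal/mol lower. The profile also carries 6.1 kcal/mol for the reverse step. In one direction, forward or back, the barrier lies near the method's error. Two limits remain. Zero-point energy is left out of the electronic energies, and a hydrogen moves in this step. Forms with the ligands rearranged were not computed. This is one step of the cycle, from a complex taken as already formed.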